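In `C(#Cc1ccc(OC)cc1)CC[N:1]1CCC(c2ccccc2)=CC1.[CH2:2]([Br:5])C=C>>C=C[CH2:2][N@@+:1]1(CCC#Cc2ccc(OC)cc2)CC=C(c2ccccc2)CC1.[Br-:5]` the bond to be made is N1-C2 and the bond to be broken is C2-Br5. What happens here is a halide displacement at carbon by a tertiary amine. The substrate holds a six-membered ring with one nitrogen and one carbon-carbon double bond; a phenyl group stands on that double bond, and the nitrogen carries a four-carbon chain containing an alkyne that ends in a para-methoxyphenyl group. In the reactants N1 bears three carbon substituents, and C2 is a methylene group between Br5 and a vinyl group. In the products N1 bears four carbon substituents and a formal positive charge, and Br5 is a bromide anion. How high is the barrier of this step? Which kind of energy is being quoted, and what is its zero? Energies are gas-phase electronic energy, counted from the separated molecules, if nothing else is said. Both geometries and energies were produced by the neural network potential OrbMol v2. For the saddle point the computation returns a 20.4 kcal/mol barrier above the separated molecules, in electronic energy. The barrier belongs to one initial conformer.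

The next question concerns the kind of energy. The treatment of low modes after Grimme gives each vibration an entropy between that of a harmonic oscillator and that of a free rotor, the softer the vibration the closer to the rotor, while zero-point energy and enthalpy stay harmonic. With these terms included, the same saddle point has a 35.5 kcal/mol barrier above the separated molecules, in free energy (Grimme's treatment of low modes, 1 atm and 298 K). Free energy instead of electronic energy lifts the barrier counted from the isolated molecules by 15.1 kcal/mol.

What remains open is the zero of the count for two partners, the substrate and the allyl bromide. A second zero gives this saddle point a 25.8 kcal/mol barrier above the partners' complex, in electronic energy. The electronic barrier is 5.4 kcal/mol higher from the partners' complex than from the separate molecules. Beside these numbers stands a 28.4 kcal/mol barrier above the partners' complex, in free energy. The potential imitates ωB97M-V with def2-TZVPD.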